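Let us start with what is drawn. In `COC(=O)[C:9](C#N)=[N+:3]=[N-:8]` the carbon C9 carries a methyl ester group and a cyano group, and it is joined through N3 to the terminal nitrogen N8. In `CC(=O)O[CH:6]=[CH2:5]` the carbon C6 bears the acetate oxygen, while C5 is the methylene end. On the way to `COC(=O)[C@:9]1(C#N)[N:3]=[N:8][C@H:6](OC(C)=O)[CH2:5]1` the bond C9-C5 forms and the bond N8-C6 forms, so a five-membered ring closes. C5-C6 drops to a single bond, and so does C9-N3.

What would one say from the structures alone? The forecaster reasoned that the ester and cyano groups on the diazo carbon drain electron density from the dipole. It reasoned that the acetate oxygen pushes density into the alkene and gathers it on the methylene end. The forecaster concluded that so complementary a pairing should give a barrier below that of an unactivated pair. For the reaction energy it reasoned that turning two pi bonds into two sigma bonds should release much energy, and that delocalisation in the diazo compound should temper the release.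

Now we need a convention, and we fix it once: what follows is electronic energy at ωB97M-V/def2-TZVP on geometries from B3LYP-D3(BJ)/def2-SVP in the gas phase wherever nothing else is named, with each barrier counted from the separated molecules. For the climb to the saddle point, whose reacting atoms form a ring of five, the calculation finds a 23.1 kcal/mol barrier in electronic energy above the separated molecules at ωB97M-V/def2-TZVP//B3LYP-D3(BJ)/def2-SVP in the gas phase. On the barrier, the blind forecast of 14.5 kcal/mol for the barrier in electronic energy above the separated molecules at ωB97M-V/def2-TZVP//B3LYP-D3(BJ)/def2-SVP in the gas phase lies 8.6 kcal/mol under the calculated value. The other side of the step shows a reaction energy in electronic energy between the separate, relaxed molecules of the two sides at ωB97M-V/def2-TZVP//B3LYP-D3(BJ)/def2-SVP in the gas phase that comes to -28.7 kcal/mol. The blind forecast of -27.0 kcal/mol for the reaction energy in electronic energy between the separate, relaxed molecules of the two sides at ωB97M-V/def2-TZVP//B3LYP-D3(BJ)/def2-SVP in the gas phase lies 1.7 kcal/mol over the calculated value and counts as a hit.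

Next we walk through the kinds of energy for this same saddle point. With the vibrational ground level included, going from electronic energy to electronic energy with zero-point energy at B3LYP-D3(BJ)/def2-SVP in the gas phase raises the barrier, counted from the separated molecules, by 1.2 kcal/mol. The enthalpy of activation is the difference in heat content between the saddle point and the chosen starting point, thermal energy of motion included. For that quantity, going from electronic energy to enthalpy at B3LYP-D3(BJ)/def2-SVP in the gas phase moves the barrier, counted from the separated molecules, by 0.5 kcal/mol, which counts as about the same. Then comes the free energy: going from electronic energy to free energy (harmonic, 1 atm) at B3LYP-D3(BJ)/def2-SVP in the gas phase raises the barrier, counted from the separated molecules, by 14.3 kcal/mol. Treating the low modes after Grimme, going from electronic energy to free energy (low modes after Grimme, 1 atm) at B3LYP-D3(BJ)/def2-SVP in the gas phase raises the barrier, counted from the separated molecules, by 15.4 kcal/mol. Changing the standard state of the harmonic value, we arrive at a 35.6 kcal/mol barrier in free energy (harmonic, 1 M) above the separated molecules at ωB97M-V/def2-TZVP//B3LYP-D3(BJ)/def2-SVP in the gas phase.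

The remaining question is where we begin counting. The two partners can form a complex on their approach, and from there we have a 25.4 kcal/mol barrier in electronic energy above the complex of the two partners at ωB97M-V/def2-TZVP//B3LYP-D3(BJ)/def2-SVP in the gas phase. At the level of the geometries, counted from the complex of the two partners the barrier in electronic energy at B3LYP-D3(BJ)/def2-SVP in the gas phase is 6.9 kcal/mol higher than counted from the separated molecules. One caution: in a basis of this size each partner borrows the other's basis functions once the two are close, which lowers the complex and the transition state by a few kcal/mol against the separated molecules (basis-set superposition).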